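The question is how high the barrier is for the step that turns the acyl azide `C[C@@H:8](C[Si](C)(C)C)[C:3](=O)[N:6]=[N+:4]=[N-:1]` into the isocyanate `C[C@@H](C[Si](C)(C)C)N=C=O` and dinitrogen, and what its transition state looks like. The forecaster saw the structures and the list of changing bonds. It saw no number of the calculation.

The drawn structures show C3 as a carbonyl carbon bonded to C8 and to N6, and the chain of N6, N4 and N1 forms the azide. C8 carries a hydrogen, a methyl group and a trimethylsilylmethyl group. In the product C8 is bonded to N6: C8-C3 breaks, C8-N6 forms, N6-N4 breaks and C3-N6 rises to a double bond. N4 and N1 leave as dinitrogen.

The forecaster reasoned that a secondary carbon such as C8 should migrate readily. It reasoned that C8 would stabilize the partial positive character developing on it while bridging C3 and N6. The silyl group one carbon away should donate into that positive character. Dinitrogen should be an excellent leaving group. The forecaster concluded that these features would lower the barrier. For the transition state the forecaster expected N6-N4 to be strongly stretched. It expected C8-N6 to be only partly formed, since C8 should bridge C3 and N6 in a three-center arrangement with C8-C3 still largely intact. The forecaster reasoned that loss of dinitrogen should be strongly exothermic, so the transition state should resemble the reactant. It concluded that the transition state would be early.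

Now the calculation, and the energy comes first. On this side, barriers are counted from the minimum at the reactant end of the path; unless something else is named they are given in enthalpy, in the gas phase, at ωB97M-V/def2-TZVP//B3LYP-D3(BJ)/def2-SVP. The climb comes out as a 24.1 kcal/mol barrier in enthalpy above the minimum at the reactant end of the path at ωB97M-V/def2-TZVP//B3LYP-D3(BJ)/def2-SVP in the gas phase. The blind forecast of 27.0 kcal/mol for the barrier in enthalpy above the minimum at the reactant end of the path at ωB97M-V/def2-TZVP//B3LYP-D3(BJ)/def2-SVP in the gas phase lies 2.9 kcal/mol over the calculated value. The whole step carries a -55.6 kcal/mol reaction energy in enthalpy between the minima at the two ends of the path at ωB97M-V/def2-TZVP//B3LYP-D3(BJ)/def2-SVP in the gas phase.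

The geometry is next. The computed saddle point has a single imaginary frequency of 576i cm-1, and the path runs in one stage. For N6-N4 the optimised structures have an N6-N4 distance of 1.24 Å at the reactant end of the path and an N6-N4 distance of 1.77 Å at the transition state. The forecast of 1.75 Å for N6-N4 is 0.02 Å shorter than the calculated value and counts as a hit. For C8-N6 the computed structures hold a C8-N6 distance of 1.45 Å at the product end of the path and a C8-N6 distance of 2.21 Å at the transition state. The forecast of 2.05 Å for C8-N6 is 0.16 Å shorter than the calculated value. The bond C8-C3 shows a C8-C3 distance of 1.52 Å at the reactant end of the path and a C8-C3 distance of 1.61 Å at the transition state.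

How far has each bond come? Here the bond orders are of Wiberg's kind, in the IAO basis and the charges are IAO charges, at B3LYP-D3(BJ)/def2-SVP. The saddle point carries a C8-N6 bond order of 0.14 at the transition state, a C8-C3 bond order of 0.75 and an N6-N4 bond order of 0.51. The two bonds on the way to multiple bonds, C3-N6 and N4-N1, stand at a C3-N6 bond order of 1.46 and an N4-N1 bond order of 2.85. At the atom N4 the calculation has a charge of 0.36 e on N4 at the reactant end of the path and a charge of 0.15 e on N4 at the transition state. For the motion across the saddle, N6-N4 makes up 76% of the stretching of the three forming and breaking bonds in the imaginary mode, C8-N6 makes up 18% of the stretching of the three forming and breaking bonds in the imaginary mode and C8-C3 makes up 7% of the stretching of the three forming and breaking bonds in the imaginary mode. Along the path N6-N4 changes before C8-N6, and along the path C8-C3 lags behind N6-N4. In terms of progress, C8-N6 stands at 14% of its change in bond order at the transition state, C8-C3 stands at 22% of its change in bond order and N6-N4 stands at 65% of its change in bond order. On average the three forming and breaking bonds stand at 33% of their change in bond order. On the position of the saddle point along the path, the blind forecast that the transition state would be early holds: this is an early transition state.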